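Read the drawing first: a trimethylsilyloxy group sits on one ring carbon, and a ketone carbonyl sits on the ring carbon across from it: `C[Si](C)(C)O[C@H:6]1[CH2:1][C:4](=O)[CH2:8]1>>C[Si](C)(C)O[CH:6]=[CH2:8].O=[C:4]=[CH2:1]`. As drawn, from left to right, this step is a [2+2] cycloreversion of a cyclobutanone to a ketene and an alkene. The ring of the reactant has four atoms, all of them carbon. C6 bears the trimethylsilyloxy group and one hydrogen, and C4 is the carbonyl carbon. C1 and C8 are methylene carbons, and each is bonded to both C4 and C6. On the way to the products, two ring bonds break: C1-C6 and C8-C4. These bonds lie opposite each other in the ring, and breaking them leaves two separate molecules. One is the silyl enol ether `[CH2:8]=[CH:6]O[Si](C)(C)C`, where C6-C8 rises to a double bond. Its C6 end bears the oxygen and one hydrogen, and C8 is a methylene end. The other is ketene `[CH2:1]=[C:4]=O`, where C1-C4 rises to a double bond. C4 now has two double bonds, one to oxygen and one to C1, and C1 is a methylene end. The silicon group ends up on the alkene and the carbonyl oxygen on the ketene. One set of geometries, optimised at B3LYP-D3(BJ)/def2-SVP, serves both levels; reaction energies are differences between the separate, relaxed molecules of the two sides; all energies are electronic energies in the gas phase. At M06-2X/def2-TZVP this step's reaction energy is 22.6 kcal/mol; at ωB97M-V/def2-TZVP it is 24.8 kcal/mol; that is a shift of +2.2 kcal/mol. Over 53 counted steps of this class, the median shift is +2.3 kcal/mol and eight of ten fall between +2.0 kcal/mol and +2.7 kcal/mol; this step is among those counted and lies inside that span. For a further step in this class, the estimate of the reaction energy at ωB97M-V/def2-TZVP is the value at M06-2X/def2-TZVP plus 2.3 kcal/mol, give or take 0.4 kcal/mol, that span's farthest reach from its median; the margin is on the shift between the two levels alone, not on how accurate either level is. On this step: 22.6 kcal/mol plus 2.3 kcal/mol gives 24.9 kcal/mol, where ωB97M-V/def2-TZVP gives 24.8 kcal/mol; the difference, 0.1 kcal/mol, is inside the margin.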